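`F[Si:5](F)(F)[CH2:6]/[CH:1]=[CH:7]/Cl`

Si5-C7 has to form and Si5-C6 has to break. One bond forms, one bond breaks, and both sit on silicon. I write the step down so that I can read it atom by atom: `F[Si:5](F)(F)[CH2:6]/[CH:1]=[CH:7]/Cl>>F[Si:5](F)(F)[C@H:7](Cl)[CH:1]=[CH2:6]`. As drawn, from left to right, this step is a 1,3-silyl shift of an allylsilane.

I go through the left side. Si5 carries three fluorine atoms and one carbon, C6. C6 is a methylene carbon, and it is joined to C1. C1 and C7 share the double bond. C7 carries the chlorine and one hydrogen.

Now the right side. Si5 keeps its three fluorine atoms, and its carbon is now C7. C7 carries silicon, chlorine, hydrogen and C1, so it is a saturated centre with four different substituents. C1 is doubly bonded to C6, and C6 is a methylene end. So C6-C1 rises to a double bond and C1-C7 drops to a single bond.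

The chain is C6, C1, C7: three carbons, with silicon on a different terminus on each side. Silicon has four neighbours on both sides. The three silicon-fluorine bonds and the carbon-chlorine bond stand in both drawings, and no atom enters or leaves. That is my inventory, and I commit to it.

Now I need numbers, and I fix the conventions for them: energies are given in electronic energy at B3LYP-D3(BJ)/def2-SVP in the gas phase, unless something else is named, and a barrier is counted from the minimum at the reactant end of the path. Also, the bond orders are of Wiberg's kind, in the IAO basis.

I look at Si5 and its two carbon partners, C7 and C6. At 3% of the stretch of the path in which the bonds change the electronic energy at B3LYP-D3(BJ)/def2-SVP in the gas phase is 25.2 kcal/mol above the minimum at the reactant end of the path, with Si5-C7 at 2.70 Å (bond order 0.06), Si5-C6 at 1.87 Å (0.78).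

The path has a single stage.

Where does the transition state lie? The transition state comes at 52% of the stretch of the path in which the bonds change.

How far have the bond changes come there? Judged by how far the bond changes have come at the transition state, 52% on average (under 40% early, over 60% late), the transition state is central; the per cent of the stretch says where it lies on the way, which is another measure.

The atoms to read at the top are Si5, C7 and C6.

At 52% of the stretch of the path in which the bonds change the electronic energy at B3LYP-D3(BJ)/def2-SVP in the gas phase is 50.8 kcal/mol above the minimum at the reactant end of the path, with Si5-C7 at 2.17 Å (bond order 0.35), Si5-C6 at 2.19 Å (0.33).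

The point at 52% of that stretch is not the path's end: its energy stands 46.1 kcal/mol above the minimum at the product end of the path. The step carries a 4.7 kcal/mol reaction energy in electronic energy between the minima at the two ends of the path at B3LYP-D3(BJ)/def2-SVP in the gas phase.

How high is the barrier for this step? The calculation gives a barrier in electronic energy above the minimum at the reactant end of the path at B3LYP-D3(BJ)/def2-SVP in the gas phase that comes to 50.8 kcal/mol. Beside it stands a barrier in electronic energy above the minimum at the reactant end of the path at ωB97M-V/def2-TZVP//B3LYP-D3(BJ)/def2-SVP in the gas phase that comes to 50.3 kcal/mol.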